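Here is the drawn structure: `O=C1N(C)c2c(c[c:3]([CH3:6])[c:8](-[c:9]3[c:7](ccc(CCC(=O)O)[cH:5]3)[O:1]C(F)(F)F)[cH:4]2)C(C)(C)C1`. I start at the methyl group on the ring nitrogen. That nitrogen belongs to a lactam ring: it is bonded to the carbonyl carbon, then comes a methylene, then a carbon bearing a pair of methyl groups, and the ring shuts onto a fused benzene ring. Walking round that benzene ring from the carbon with the gem-dimethyl group, I pass an aromatic carbon with its hydrogen, then C3, and arrive at C8. The source of both geometries and energies is a neural network potential, OrbMol v2. From C8 a single bond runs to C9 of the second benzene ring, which carries a propanoic acid chain and a trifluoromethoxy group. No bond forms or breaks anywhere, and start and end are drawn alike, with all the action at C8-C9.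

The motion is a biaryl-type turn through the plane. Now I list what flanks that bond, as this decides who meets whom. Around C8-C9, C4 bears a hydrogen, C3 bears a methyl group, C5 bears a hydrogen and C7 bears an ether oxygen. In the flat form C3 lines up with C5, and C4 with C7.

The drawing leaves several things open. How far do the rings have to turn to get through? How tight do the contacts get on each edge? Does C8-C9 stretch on the way, and does the angle at C9 open up? What does the passage cost?

First the turn itself. At the saddle point the twist of one ring against the other comes to 3°; it is about 60° before the turn and about 60° after the turn. At the saddle point the torsion C3-C8-C9-C7 comes to 177°.

Next, the edges of the molecule at that point. Where C3 passes C5, H6···H5 closes to 1.86 Å in the transition structure. At the transition state, where C4 meets C7, H4···O1 is down to 2.00 Å.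

Then the framework around the moving bond. C8-C9 is 1.49 Å before the turn, 1.51 Å at the saddle and 1.49 Å after the turn. The angle C8-C9-C7 reads 127° at the saddle, against 122° before the turn and 123° after the turn. The potential imitates ωB97M-V in def2-TZVPD.

That leaves the energy bookkeeping, the last item in these notes. Barriers count from the starting form, in gas-phase electronic energy. The passage goes over a saddle point 13.7 kcal/mol above the start. A single initial conformer lies behind the barrier. The end minus the start is 0.2 kcal/mol, too little to call one the lower. Only this passage was computed, not the one that brings C3 past C7.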